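Student: Which bonds change in `C/N=[C:2](\O)[C:1]([OH:4])=[C:3](C)C>>[H]/[O+:4]=[C-:1]/[C:3](C)(C)/[C:2](O)=N/C`, and how high is the barrier of this step?

Tutor: C2-C3 has to be made and C2-C1 has to be broken. The bonds that change in this step: a carbon-carbon bond forms, a carbon-carbon bond breaks, a carbon-oxygen single bond becomes a double bond and a carbon-carbon double bond becomes a single bond; the members of its class, steps that start from one molecule, drawn from a public data set and recomputed here, share this pattern. In the steps of one class the same bonds change and the same ones share an atom; the members have at most 10 non-hydrogen atoms.

Start with the reactant, `C/N=[C:2](\O)[C:1]([OH:4])=[C:3](C)C`, an open chain built on three carbons, C2, C1 and C3. C1 stands in the middle, carries the hydroxyl oxygen O4 and is joined to C3 by a double bond. C3 stands at one end of the chain and bears two methyl groups. C2 stands at the other end, with a hydroxyl group of its own and a double bond to a nitrogen, and that nitrogen carries a methyl group. At the transition state, three of the four labelled atoms form a ring, and the fourth lies outside it. In the product, `[H]/[O+:4]=[C-:1]/[C:3](C)(C)/[C:2](O)=N/C`, the new bond C2-C3 gives C3 four carbon neighbours: C1, C2 and the two methyl groups. With C2-C1 lost, C1 has two neighbours, C3 and O4. C1-C3 drops to a single bond, and C1-O4 rises to a double bond. As drawn, O4 bears a hydrogen and a formal positive charge, and C1 bears a formal negative charge.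

The two barriers are taken from the minimum at the reactant end of the path; one level serves throughout, B3LYP-D3(BJ)/def2-SVP in the gas phase, for geometries and harmonic frequencies too; in this class one molecule passes through the saddle point. A barrier with zero-point energy is the electronic barrier plus the change in the energy that vibrations retain at absolute zero. In electronic energy the barrier is 72.7 kcal/mol, with zero-point energy 70.7 kcal/mol: this step's correction comes to -2.0 kcal/mol. Over 65 counted steps of the class: a median correction of -1.9 kcal/mol, -2.5 kcal/mol to -1.4 kcal/mol for four in five; this step's correction lies inside that range. A margin of 0.6 kcal/mol around the electronic barrier less 1.9 kcal/mol took in at least four in five of these steps: keep it for a further step. The rule's answer for this step is 70.8 kcal/mol, the calculated barrier 70.7 kcal/mol; they part by 0.1 kcal/mol: inside the margin.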